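Let us put the reactant on the board, with every bond still where it is drawn: `C[C:9](=[O:4])[C:6](C)=[C:1]=N`. We read it from the left. C9 is the carbonyl carbon; it carries a methyl group and the double bond to O4. C9 is joined by a single bond to C6, which carries the other methyl group. C6 is doubly bonded to C1, and C1 is doubly bonded again to the terminal nitrogen. So we have a chain of four labelled atoms, O4, C9, C6, C1, with the oxygen at one end and the cumulated carbon at the other.

Now the product beside it: `[H]/N=[C:1]1/[O:4][C:9](C)=[C:6]1C`. O4 is bonded to C1, so a ring of four atoms has closed, and the nitrogen remains outside the ring, still doubly bonded to C1. Going round the ring, we can tick off the changes. C1-O4 forms. C6-C1 drops to a single bond. C9-C6 rises to a double bond. C9-O4 drops to a single bond. Four bonds change, and all four lie in the ring; the reacting atoms at the transition state make up that same ring of four.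

What do we want to know as we walk the path? How long is the distance between oxygen and carbon where the bonds start to change, and what does the energy stand at there? Where on the path does the transition state lie? Do the four changes come in one go or in separate episodes? And how high is the top?

Two conventions go on the corner of the board. For the bonding, by bond order is meant the Wiberg bond order in the IAO basis. For the energies, what follows is electronic energy at B3LYP-D3(BJ)/def2-SVP in the gas phase wherever nothing else is named, with each barrier counted from the minimum at the reactant end of the path.

We start at the beginning of the stretch and look at the gap between O4 and C1, the only contact that is absent from the drawn reactant. The calculation gives that 3% into the stretch of the path in which the bonds change, the electronic energy at B3LYP-D3(BJ)/def2-SVP in the gas phase stands at 18.5 kcal/mol above the minimum at the reactant end of the path; C1-O4 is 2.27 Å long (bond order 0.10).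

From here we keep our eyes on the same pair of atoms and move on toward the top of the profile, asking what the new bond amounts to there. The calculation finds that 47% into that stretch the energy stands at 27.3 kcal/mol; C1-O4 is 1.94 Å long (bond order 0.41).

Is that point the saddle itself? According to the calculation, the transition state comes at 47% of the stretch of the path in which the bonds change, and judged by how far the bond changes have come, the transition state is central. The new bond has its own marker close by: C1-O4 reaches half of its change at 54% of the stretch of the path in which the bonds change.

As for the four changes around the ring, the calculation says that along the path the bonds change in one stage.

That leaves the height. For the ring closure the calculation gives a barrier of 27.3 kcal/mol in electronic energy above the minimum at the reactant end of the path at B3LYP-D3(BJ)/def2-SVP in the gas phase. On the same geometries, the second functional yields a barrier of 27.3 kcal/mol in electronic energy above the minimum at the reactant end of the path at ωB97M-V/def2-TZVP//B3LYP-D3(BJ)/def2-SVP in the gas phase.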